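Bonds to make and take down in `C[CH:6]=[C:5]=O.O=[N+]([O-])c1cccc([CH:9]=[O:3])c1>>C[C@H:6]1[C:5](=O)[O:3][C@@H:9]1c1cccc([N+](=O)[O-])c1`: C6-C9 and C5-O3 form, while C6-C5 and C9-O3 each drop to a single bond. As drawn, from left to right, this step is a [2+2] cycloaddition of a ketene with a carbonyl compound to a beta-lactone.

The ketene is `C[CH:6]=[C:5]=O`. C6 bears a methyl group and one hydrogen and is double-bonded to C5. C5 carries no hydrogen and has two double bonds, one to C6 and one to its terminal oxygen. The carbonyl compound is `O=[N+]([O-])c1cccc([CH:9]=[O:3])c1`, an aromatic aldehyde. C9 is the formyl carbon: it bears one hydrogen and the benzene ring, and it is double-bonded to O3. A nitro group sits on that ring at the meta position relative to C9, drawn with a positive nitrogen and one negative oxygen, so the molecule is neutral overall. The bonds of the benzene ring and the nitro group are absent from the list of changes.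

The pairing of ends is fixed by the labels. C6 of the ketene joins the aldehyde carbon C9, and C5 of the ketene joins the aldehyde oxygen O3. Both molecules end up whole in one product, with no atom lost.

The product `C[C@H:6]1[C:5](=O)[O:3][C@@H:9]1c1cccc([N+](=O)[O-])c1` has a new four-membered ring made of C6, C5, O3 and C9. C5 now bears the ring oxygen O3 and a carbonyl oxygen, C6 keeps its methyl group and hydrogen, and C9 keeps its aryl group and hydrogen. C6 and C9 are both drawn as stereocentres.

Electronic energies in the gas phase, barriers from the separated molecules; both levels on geometries from B3LYP-D3(BJ)/def2-SVP. This step's barrier reads 16.3 kcal/mol at B3LYP-D3(BJ)/def2-SVP and 18.9 kcal/mol at B3LYP-D3(BJ)/def2-TZVP, a move by +2.6 kcal/mol. For that change the class's median is +3.0 kcal/mol over 357 steps computed alike; eight of ten lie between +2.2 kcal/mol and +4.1 kcal/mol; this step lies inside that span. For a next step of this class computed alike: add the class's median to the barrier at B3LYP-D3(BJ)/def2-SVP and allow for 1.1 kcal/mol: so near the sum came to the barrier at B3LYP-D3(BJ)/def2-TZVP in eight of ten or more of these steps. On this step itself 16.3 kcal/mol with the median added gives 19.3 kcal/mol, 0.4 kcal/mol from the 18.9 kcal/mol at B3LYP-D3(BJ)/def2-TZVP: within that allowance.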